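`Cl[C:8]([CH:7]=[CH2:3])=[CH2:4].COC(=O)[C:5](SC)=[CH2:9]`

A chlorine sits on C8 of the diene `Cl[C:8]([CH:7]=[CH2:3])=[CH2:4]`. That carbon is double-bonded to the methylene end C4 and singly bonded to C7, which carries one hydrogen and is double-bonded to the other methylene end, C3. The two end carbons bear no substituent, and the chlorine stands one atom in from C4. The alkene `COC(=O)[C:5](SC)=[CH2:9]` has both of its groups on one carbon: C5 bears a methylthio group and a methoxycarbonyl group, and its partner C9 is a plain methylene. The path taken here is the endo one, with the methoxycarbonyl group as the reference group. C3-C5 forms and C4-C9 forms, joining the ends of the diene to the two alkene carbons. In the same step, C3-C7 drops to a single bond, C8-C4 drops to a single bond, C7-C8 rises to a double bond and C5-C9 drops to a single bond. The product `COC(=O)[C@:5]1(SC)[CH2:3][CH:7]=[C:8](Cl)[CH2:4][CH2:9]1` holds a new ring of six carbons, in which C3, C4 and C9 are methylene carbons and C5 carries no hydrogen, with two ring neighbours beside its sulfur and its ester carbon.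

This reaction's class has a card (a summary in numbers, counted over reactions of one class), which rests on 42 reactions of our own computing; each is, as drawn, a Diels-Alder reaction; these reactions all pair a 2-substituted open-chain diene with a 1,1-disubstituted alkene; the card takes, of each reaction, the path that puts the dienophile's carbonyl, cyano or nitro group endo (under the diene, towards its two inner carbons) and places the carbon that bears it 1,4 to the diene's substituted carbon on the new ring. At ωB97M-V/def2-TZVP//B3LYP-D3(BJ)/def2-SVP in the gas phase, all energies are electronic; a barrier counts from the separated molecules. The card's barriers have a median of 16.1 kcal/mol; eight of ten lie between 12.9 kcal/mol and 18.7 kcal/mol. With each member left out in turn, the median of the others misses its barrier by 1.8 kcal/mol on the mean and comes within two kcal/mol for 60% of them. The estimate for this reaction is 16.1 kcal/mol: the median of the members beside it. Calculated, this reaction's barrier is 20.0 kcal/mol. The range of eight in ten of the card's barriers has this one over its upper end. Estimate and calculation lie 3.9 kcal/mol apart, the estimate too low; on the mean the card errs by 1.8 kcal/mol, so this miss is the larger. At the saddle point, for C3-C5 eight of ten of the card's reactions have 2.52 Å to 2.87 Å, the card estimates 2.69 Å, and the calculation gives 2.84 Å; for C4-C9 eight of ten of the card's reactions have 1.97 Å to 2.08 Å, the card estimates 2.02 Å, and the calculation gives 1.95 Å. Of the two forming bonds, estimate and calculation have the same one as the longer: C3-C5.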